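The forecaster could see the two drawn molecules and which bonds change, and it could see no number from the calculation. The step as drawn is `N#CCC[C:7](CCC#N)=[O+:9][O-:4].C[OH:5]>>C[O:5][C:7](CCC#N)(CCC#N)[O:9][OH:4]`. As drawn, from left to right, this step is a gas-phase addition of the O-H bond of a single water or alcohol molecule across a carbonyl oxide. Partner A is `N#CCC[C:7](CCC#N)=[O+:9][O-:4]`, which bears O4, C7 and O9, and partner B is `C[OH:5]`, which bears H5 and O5.

Start with the drawing. In partner A, C7 is double-bonded to O9, and O9 carries O4. O9 has a formal positive charge and O4 a formal negative one. C7 also bears two identical chains, each ending in a cyano group. Partner B brings a hydroxyl group, O5 with H5. Across the step C7-O5 forms, O4-H5 forms and O5-H5 breaks, while C7-O9 drops to a single bond.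

The forecaster reasoned that O5 would attack C7 as H5 moved over to O4 in one motion. It thought that the two chains on C7 would hinder the approach of O5 and raise the barrier. It expected the cyano groups to have a weakened effect at their distance from C7. The forecaster concluded that the barrier would lie above that of a carbonyl oxide with no substituents on carbon. It pictured H5 caught between O5 and O4. It expected C7-O5 to be long compared with the final single bond. It reasoned that the new bonds would outweigh the lost one, and it concluded that the transition state would be central.

Now the calculation, beginning with the saddle point itself, which has a single imaginary frequency of 408i cm-1. The optimised structure there has C7-O5 at 2.06 Å at the transition state, and the path closes with C7-O5 at 1.41 Å at the product end of the path. The blind forecast of 2.00 Å for C7-O5 at the transition state came out 0.06 Å too short, which counts as a hit.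

The hydrogen comes next. Its new bond appears with O4-H5 at 1.42 Å, and the path closes with O4-H5 at 0.98 Å at the product end of the path. The blind forecast of 1.30 Å for O4-H5 at the transition state came out 0.12 Å too short. The bond it is leaving has O5-H5 at 1.09 Å, against O5-H5 at 0.99 Å at the reactant end of the path.

How high is the climb? Barriers are counted from the separated molecules; unless something else is named they are given in enthalpy, in the gas phase, at B3LYP-D3(BJ)/def2-TZVP//B3LYP-D3(BJ)/def2-SVP. The count from the complex comes first: the calculation has a barrier in enthalpy above the complex of the two partners at B3LYP-D3(BJ)/def2-TZVP//B3LYP-D3(BJ)/def2-SVP in the gas phase that comes to 6.9 kcal/mol. The second count gives a barrier in enthalpy above the separated molecules at B3LYP-D3(BJ)/def2-TZVP//B3LYP-D3(BJ)/def2-SVP in the gas phase that comes to -1.6 kcal/mol. The blind forecast of 9.0 kcal/mol for the barrier in enthalpy above the separated molecules at B3LYP-D3(BJ)/def2-TZVP//B3LYP-D3(BJ)/def2-SVP in the gas phase came out 10.6 kcal/mol too high. The minus sign means that the saddle point lies below the separated molecules, which first bind to a complex 8.5 kcal/mol below them. For the whole step, the calculation has a -33.9 kcal/mol reaction energy in enthalpy between the separate, relaxed molecules of the two sides at B3LYP-D3(BJ)/def2-TZVP//B3LYP-D3(BJ)/def2-SVP in the gas phase.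

What do the two partners pay at the saddle point? The electronic distortion energy of partner A at B3LYP-D3(BJ)/def2-SVP in the gas phase, 19.2 kcal/mol, is larger than that of partner B, 7.2 kcal/mol. Against that stands an electronic interaction energy of -34.8 kcal/mol between the two distorted partners at the transition state at B3LYP-D3(BJ)/def2-SVP in the gas phase.

The last question is how far the bonds have come. For this, charges are IAO charges and bond orders are Wiberg bond orders in the IAO basis, at B3LYP-D3(BJ)/def2-SVP. On charge, partner B has given up 0.04 e of charge at the transition state, and partner A has taken up 0.04 e of charge at the transition state. The three changing bonds carry a C7-O5 bond order of 0.31 at the transition state, an O4-H5 bond order of 0.30 and an O5-H5 bond order of 0.58. C7-O5 has covered 31% of the way to its product bond order. O4-H5 has covered 25% of the way to its product bond order. O5-H5 has covered 24% of the way to its product bond order. On average the three forming and breaking bonds stand at 27% of their change in bond order. The blind forecast that the transition state would be central does not hold: the transition state is early. This step's reaction energy is better taken from ωB97M-V/def2-TZVP, which on the same geometries gives -41.7 kcal/mol in enthalpy.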